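The cyclopropyl member: `C[C:5]#[CH:6].C1CC1[S:1][OH:7]>>C/[CH:5]=[CH:6]/[S@:1](C1CC1)=[O:7]`. The 4-pyridyl member: `C[C:5]#[CH:6].c1cc([S:1][OH:7])ccn1>>C/[CH:5]=[CH:6]/[S@:1](c1ccncc1)=[O:7]`. Read from left to right, both reactions drawn here are of one class: each is a syn addition of a sulfenic acid to an alkyne over five centres, giving the vinyl sulfoxide.

Both members start from the same alkyne, propyne. Its triple bond runs between C5, which carries the methyl group, and C6, the end carbon with one hydrogen on it. The partner in each is a sulfenic acid: sulfur S1 carries a hydroxyl oxygen, O7, and H7 is the hydrogen on that oxygen. The bond changes are the same in both. The O7-H7 bond breaks, the C5-H7 bond forms and the C6-S1 bond forms. The triple bond C5-C6 ends as a double bond in the drawing. Sulfur and oxygen stay joined and are drawn as a sulfoxide group in the product, with S1-O7 going from a single to a double bond. The one group that differs is the ring on S1, an atom that gains a bond. It sits directly on that atom: a cyclopropyl ring in the cyclopropyl member, a 4-pyridyl ring in the 4-pyridyl member. The cyclopropyl ring has three carbons. The pyridine ring has six atoms, one of them nitrogen, and it is attached through the carbon opposite that nitrogen. The products are vinyl sulfoxides: C5 carries the methyl group and the former H7, and C6 carries the sulfoxide sulfur and its original hydrogen.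

Two barriers that lie 1.0 kcal/mol or less apart count as too close to call; both members' barriers are counted from the separated molecules; the energies at both levels rest on the geometries optimised at B3LYP-D3(BJ)/def2-SVP; all barriers here are electronic energies in the gas phase. The cyclopropyl member's barrier stands at 11.8 kcal/mol and the 4-pyridyl member's at 12.4 kcal/mol at B3LYP-D3(BJ)/def2-SVP: the two lie 0.6 kcal/mol apart, too close to call. At ωB97M-V/def2-TZVP the barrier is 19.0 kcal/mol for the cyclopropyl member and 17.8 kcal/mol for the 4-pyridyl member; the gap is 1.2 kcal/mol, and the lower barrier is the 4-pyridyl member's. Going from B3LYP-D3(BJ)/def2-SVP to ωB97M-V/def2-TZVP, the barrier of the cyclopropyl member moves by +7.2 kcal/mol, that of the 4-pyridyl member by +5.4 kcal/mol; the gap, the 4-pyridyl member's barrier less the cyclopropyl member's, goes from +0.6 kcal/mol to -1.2 kcal/mol: a move of 1.8 kcal/mol. Across 274 counted pairs of 197 reactions in this class, the sizes of the moves have these medians: 6.2 kcal/mol for a barrier, 0.3 kcal/mol for a gap; for eight of ten gaps the move is 0.8 kcal/mol or less; the order that is called at B3LYP-D3(BJ)/def2-SVP, in 119 pairs, stands at ωB97M-V/def2-TZVP in 107, is turned round in none and is too close to call in 12; this pair is among those counted. For a further pair of this class, the gap at B3LYP-D3(BJ)/def2-SVP stands for the gap at ωB97M-V/def2-TZVP, give or take 0.8 kcal/mol in eight cases of ten; a single barrier is another matter: its median move, 6.2 kcal/mol, is at least twice the gap's, 0.3 kcal/mol; these numbers leave aside how near either level comes to the truth. This pair's gap moves by 1.8 kcal/mol, beyond the allowance of 0.8 kcal/mol; at B3LYP-D3(BJ)/def2-SVP the two are too close to call; at ωB97M-V/def2-TZVP the 4-pyridyl member has the lower barrier.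

How often such an estimate holds was counted on some computed cases of the class; for further cases it may hold less often.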